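The bonds to make and break can be read straight off `N#Cc1ccc([N:9]=[N+:6]=[N-:3])cc1.N#CC[CH:5]=[CH2:7]>>N#CC[C@H:5]1[N:3]=[N:6][N:9](c2ccc(C#N)cc2)[CH2:7]1`. N9-C7 forms and N3-C5 forms, and no bond breaks outright as drawn. N9-N6 drops to a single bond, and C7-C5 drops to a single bond.

Look at who brings what. N9 is the azide nitrogen attached to the benzene ring, and that ring has a cyano group para to the azide. N6 is the middle nitrogen with the formal positive charge, and N3 is the terminal nitrogen with the formal negative one. On the other partner, C7 is the methylene end of the alkene, and C5 carries the short arm ending in a second cyano group. Join N9 to C7 and N3 to C5, and the product ring holds N3, N6, N9, C7 and C5, five atoms in all, with the aryl group on N9 and the arm on C5.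

The step drawn here, read from left to right, is a 1,3-dipolar cycloaddition of an azide to an alkene.

At the saddle point the reacting atoms form a ring of five atoms. That saddle point and the minima on both sides were optimised at B3LYP-D3(BJ)/def2-SVP in the gas phase. Every other level here is a single point on those geometries.

A barrier quoted in a paper always belongs to some level, and as a synthetic chemist I want to know how much the number differs from one level to the next. What does going to B3LYP/def2-SVP do to the barrier? What does going to PBE0-D3(BJ)/def2-SVP do, and what does going to PBE0-D3(BJ)/def2-TZVP do? And how high is the barrier at each of them?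

Unless the sentence names something else, read every energy as electronic energy at B3LYP-D3(BJ)/def2-SVP in the gas phase and every barrier as measured from the separated molecules.

Begin with the pair of levels that differ by one term alone. At B3LYP-D3(BJ)/def2-SVP, in electronic energy, the D3(BJ) dispersion term lowers the barrier, counted from the separated molecules, by 8.2 kcal/mol. Next comes the change of functional on the same basis set. With B3LYP-D3(BJ)/def2-SVP as the reference, PBE0-D3(BJ)/def2-SVP//B3LYP-D3(BJ)/def2-SVP moves the barrier, counted from the separated molecules, by no more than 0.1 kcal/mol, in electronic energy in the gas phase: the two values count as about the same. That leaves the level with the other basis set. With B3LYP-D3(BJ)/def2-SVP as the reference, PBE0-D3(BJ)/def2-TZVP//B3LYP-D3(BJ)/def2-SVP gives a barrier, counted from the separated molecules, that is 3.0 kcal/mol higher, in electronic energy in the gas phase.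

Now the barriers themselves, in the same order, starting from the level of the geometry. The saddle point carries an 11.9 kcal/mol barrier above the separated molecules, in electronic energy at B3LYP-D3(BJ)/def2-SVP in the gas phase. The second figure is a 20.1 kcal/mol barrier above the separated molecules, in electronic energy at B3LYP/def2-SVP//B3LYP-D3(BJ)/def2-SVP in the gas phase. Then comes an 11.8 kcal/mol barrier above the separated molecules, in electronic energy at PBE0-D3(BJ)/def2-SVP//B3LYP-D3(BJ)/def2-SVP in the gas phase. The fourth figure is a 14.9 kcal/mol barrier above the separated molecules, in electronic energy at PBE0-D3(BJ)/def2-TZVP//B3LYP-D3(BJ)/def2-SVP in the gas phase.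

What of the two ends of the step, `N#CC[C@@H]1CN(c2ccc(C#N)cc2)N=N1` against `N#Cc1ccc(N=[N+]=[N-])cc1` and `C=CCC#N`? Taking the levels in the same order again, the step has a reaction energy of -29.6 kcal/mol between the separate, relaxed molecules of the two sides, in electronic energy at B3LYP-D3(BJ)/def2-SVP in the gas phase. The second value is a reaction energy of -23.6 kcal/mol between the separate, relaxed molecules of the two sides, in electronic energy at B3LYP/def2-SVP//B3LYP-D3(BJ)/def2-SVP in the gas phase. Then comes a reaction energy of -37.4 kcal/mol between the separate, relaxed molecules of the two sides, in electronic energy at PBE0-D3(BJ)/def2-SVP//B3LYP-D3(BJ)/def2-SVP in the gas phase. The fourth value is a reaction energy of -32.8 kcal/mol between the separate, relaxed molecules of the two sides, in electronic energy at PBE0-D3(BJ)/def2-TZVP//B3LYP-D3(BJ)/def2-SVP in the gas phase.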